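On the alkene `[CH2:1]=[C:4](C=O)CC`, C4 carries an ethyl group and a formyl group, and C1 is a bare methylene end. In the partner `[CH:9]#[N+:5][S-:2]`, C9 bears one hydrogen and a triple bond to N5, with a formal plus on N5 and a formal minus on the end atom S2. The whole step as drawn is `[CH:9]#[N+:5][S-:2].CC[C:4](C=O)=[CH2:1]>>CC[C@@:4]1(C=O)[CH:9]=[N:5][S:2][CH2:1]1`. C9-C4 and S2-C1 are the new bonds, C9-N5 drops to a double bond, and C4-C1 drops to a single bond. The drawn product holds a five-membered ring. As drawn, from left to right, this step is a 1,3-dipolar cycloaddition of a nitrile sulfide to an alkene.

The forecaster reasoned that the formyl group would pull electron density from the double bond. It reasoned that the filled orbital of the dipole would then meet the empty orbital of the alkene. The forecaster judged that building the quaternary centre at C4 would cost something. The forecaster judged the dipole to be unstable and high in energy, and it reasoned from that to the height of the barrier. The forecaster reasoned that the step would trade a weak dipole and a double bond for two new bonds and a cyclic product. It expected a strongly downhill step.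

Now for the height of the climb, where energies are given in electronic energy at ωB97M-V/def2-TZVP//B3LYP-D3(BJ)/def2-SVP in the gas phase, unless something else is named, and a barrier is counted from the separated molecules. The calculation finds a 5.9 kcal/mol barrier in electronic energy above the separated molecules at ωB97M-V/def2-TZVP//B3LYP-D3(BJ)/def2-SVP in the gas phase. The blind forecast of 12.0 kcal/mol for the barrier in electronic energy above the separated molecules at ωB97M-V/def2-TZVP//B3LYP-D3(BJ)/def2-SVP in the gas phase lies 6.1 kcal/mol over the calculated value.

That figure is one of several for the same saddle point. With vibrations brought in, the next entry is a 7.2 kcal/mol barrier in electronic energy with zero-point energy above the separated molecules at ωB97M-V/def2-TZVP//B3LYP-D3(BJ)/def2-SVP in the gas phase. Going on to enthalpy, the saddle point shows a 6.4 kcal/mol barrier in enthalpy above the separated molecules at ωB97M-V/def2-TZVP//B3LYP-D3(BJ)/def2-SVP in the gas phase. The free energy entry is an 18.2 kcal/mol barrier in free energy (harmonic, 1 atm) above the separated molecules at ωB97M-V/def2-TZVP//B3LYP-D3(BJ)/def2-SVP in the gas phase.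

The low-mode treatment after Grimme gives each vibration an entropy between that of a harmonic oscillator and that of a free rotor, closer to the rotor the softer the vibration, while zero-point energy and enthalpy stay harmonic. That treatment gives an 18.5 kcal/mol barrier in free energy (low modes after Grimme, 1 atm) above the separated molecules at ωB97M-V/def2-TZVP//B3LYP-D3(BJ)/def2-SVP in the gas phase.

A change of standard state brings a 16.3 kcal/mol barrier in free energy (harmonic, 1 M) above the separated molecules at ωB97M-V/def2-TZVP//B3LYP-D3(BJ)/def2-SVP in the gas phase. The Grimme version of that entry is a 16.6 kcal/mol barrier in free energy (low modes after Grimme, 1 M) above the separated molecules at ωB97M-V/def2-TZVP//B3LYP-D3(BJ)/def2-SVP in the gas phase.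

Now hold the structures still and change the method. Keeping the structures of the saddle point and of the minima on both sides as B3LYP-D3(BJ)/def2-SVP gave them, the barrier in electronic energy above the separated molecules in the gas phase is 2.0 kcal/mol at B3LYP-D3(BJ)/def2-SVP, 3.8 kcal/mol at B3LYP-D3(BJ)/def2-TZVP, 5.6 kcal/mol at M06-2X/6-311+G(d,p), 2.3 kcal/mol at PBE0-D3(BJ)/def2-TZVP and 5.9 kcal/mol at ωB97M-V/def2-TZVP. Taken one at a time, going from B3LYP-D3(BJ)/def2-SVP to B3LYP-D3(BJ)/def2-TZVP//B3LYP-D3(BJ)/def2-SVP, in electronic energy in the gas phase, raises the barrier, counted from the separated molecules, by 1.8 kcal/mol. Likewise, going from B3LYP-D3(BJ)/def2-SVP to M06-2X/6-311+G(d,p)//B3LYP-D3(BJ)/def2-SVP, in electronic energy in the gas phase, raises the barrier, counted from the separated molecules, by 3.6 kcal/mol. In the same comparison, going from B3LYP-D3(BJ)/def2-SVP to PBE0-D3(BJ)/def2-TZVP//B3LYP-D3(BJ)/def2-SVP, in electronic energy in the gas phase, moves the barrier, counted from the separated molecules, by 0.3 kcal/mol, which counts as about the same.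

The step ends in the ring `CC[C@@]1(C=O)C=NSC1`. The path has a reaction energy of -33.0 kcal/mol in electronic energy between the minima at the two ends of the path at B3LYP-D3(BJ)/def2-SVP in the gas phase. It also has a reaction energy of -42.3 kcal/mol in electronic energy between the minima at the two ends of the path at ωB97M-V/def2-TZVP//B3LYP-D3(BJ)/def2-SVP in the gas phase. The step shows a reaction energy of -47.9 kcal/mol in electronic energy between the separate, relaxed molecules of the two sides at ωB97M-V/def2-TZVP//B3LYP-D3(BJ)/def2-SVP in the gas phase. The blind forecast of -40.0 kcal/mol for the reaction energy in electronic energy between the separate, relaxed molecules of the two sides at ωB97M-V/def2-TZVP//B3LYP-D3(BJ)/def2-SVP in the gas phase lies 7.9 kcal/mol over the calculated value.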